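`C[Se@:4](=[O:3])[C:9]1(C#N)CCCC[CH2:2]1`

The bonds of this step change in a ring of five atoms: O3, Se4, C9, C2 and H2. The reaction as drawn is `C[Se@:4](=[O:3])[C:9]1(C#N)CCCC[CH2:2]1>>C[Se:4][OH:3].N#C[C:9]1=[CH:2]CCCC1`. The step drawn here, read from left to right, is a selenoxide syn elimination. The reactant `C[Se@:4](=[O:3])[C:9]1(C#N)CCCC[CH2:2]1` has a selenium atom, Se4, that carries a methyl group, a double bond to O3 and a single bond to C9. C9 is a carbon of the carbocycle and also bears the cyano group. C2 is its neighbour in that carbocycle, and H2 is one of the hydrogens on C2.

The drawn products are two separate molecules. In `C[Se:4][OH:3]`, Se4 keeps the methyl group and has a single bond to O3, and O3 now bears the former H2. In `N#C[C:9]1=[CH:2]CCCC1`, C9 still bears the cyano group, and C2 and C9 are joined by a double bond. Reading the two sides against each other, H2-O3 forms, H2-C2 breaks and C9-Se4 breaks. C2-C9 rises to a double bond, and Se4-O3 drops to a single bond. H2 passes from C2 to O3, and the selenium-bearing part leaves C9.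

What the drawing leaves open is the height of the path, the place of its summit and the way the bond changes are spaced along it. For what comes, bond orders are Wiberg bond orders in the IAO basis. The setting, unless another is named: electronic energy, B3LYP-D3(BJ)/def2-SVP, the gas phase, with a barrier measured from the minimum at the reactant end of the path. The path has a single stage.

On the climb, attention goes to H2, C2, O3 and the C9-Se4 bond. In the calculation, 51% into the stretch of the path in which the bonds change, the electronic energy at B3LYP-D3(BJ)/def2-SVP in the gas phase stands at 15.2 kcal/mol above the minimum at the reactant end of the path; H2-O3 is 1.71 Å long (bond order 0.13), H2-C2 is 1.13 Å long (0.79), C9-Se4 is 2.48 Å long (0.51). Where does the transition state lie? The transition state is reached at 68% of the stretch of the path in which the bonds change. The climb to it comes out as a barrier of 18.4 kcal/mol in electronic energy above the minimum at the reactant end of the path at B3LYP-D3(BJ)/def2-SVP in the gas phase. Beside it stands a barrier of 29.3 kcal/mol in electronic energy above the minimum at the reactant end of the path at ωB97M-V/def2-TZVP//B3LYP-D3(BJ)/def2-SVP in the gas phase. How far have the three forming and breaking bonds come there? Early or late is judged here by the bond orders: on average the three forming and breaking bonds have come 44% of their way at the transition state (early under 40%, late over 60%), which makes it central; the place on the way, in per cent of the stretch, is a second measure. Do H2-C2 and H2-O3 change together or one after the other? Along the path H2-C2 and H2-O3 change together.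

Past the transition state, the atoms to look at are again H2, O3 and C9. Along the computed path, 97% into the stretch of the path in which the bonds change, the electronic energy at B3LYP-D3(BJ)/def2-SVP in the gas phase stands at 0.5 kcal/mol above the minimum at the reactant end of the path; H2-O3 is 0.98 Å long (bond order 0.81), H2-C2 is 1.90 Å long (0.06), C9-Se4 is 2.88 Å long (0.06). The path goes on beyond the point at 97% of that stretch: the energy there is still 9.9 kcal/mol above the minimum at the product end of the path. For the step as a whole, the calculation gives a -9.4 kcal/mol reaction energy in electronic energy between the minima at the two ends of the path at B3LYP-D3(BJ)/def2-SVP in the gas phase.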